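To the forecaster, the five-membered ring of `C=[C:6]1[CH:4](C)[NH:8][NH:5][CH:7]1C` should come apart as the reverse of a dipolar cycloaddition. The ring holds C4, C6, C7, N5 and N8; C6 carries an exocyclic methylene group, and C4 and C7 each carry a methyl group. In the step `C=[C:6]1[CH:4](C)[NH:8][NH:5][CH:7]1C>>[H]/[N:5]=[NH+:8]/[CH-:4]C.C=[C:6]=[CH:7]C`, two ring bonds are cut: C4-C6 breaks and C7-N5 breaks. One fragment is the allene `C=[C:6]=[CH:7]C`, in which C6 stands between two double bonds. The other fragment is the three-atom chain `[H]/[N:5]=[NH+:8]/[CH-:4]C`, drawn with a positive formal charge on N8 and a negative formal charge on C4.

The forecaster reasoned that the fragmentation would cost a great deal of energy, since two sigma bonds would be traded for a cumulated double bond and a charge-separated fragment. It reasoned that this fragment would be poorly stabilised, since the methyl group on C4 should do little for the negative charge and the terminal nitrogen would bear only hydrogen. From that cost the forecaster inferred a transition state lying toward the products, with both breaking bonds expected to be stretched beyond their normal lengths. The forecaster thought the carbon-carbon bond would be the longer of the two at the saddle point. It argued that the growing allene and the incipient carbanion should gain as that bond lengthens, while the cleavage of the carbon-nitrogen bond would be resisted for longer. The barrier was expected to be high.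

The geometry comes before the energy. In the ring, the calculation gives C4-C6 measuring 1.53 Å at the reactant end of the path and C7-N5 measuring 1.48 Å. The saddle point found by the calculation has a single imaginary frequency of 362i cm-1, and its reacting atoms form a ring of five atoms. There the calculation gives lengths of 2.34 Å for C4-C6 and 2.35 Å for C7-N5 at the transition state. For the electronic side of the picture, the charges are IAO charges and the bond orders are of Wiberg's kind, in the IAO basis, at B3LYP-D3(BJ)/def2-SVP. On the two cut bonds, the bond order of C4-C6 at the transition state, 0.27, and that of C7-N5, 0.28, are about the same. As for their progress, the two breaking bonds have made 73% of their change in bond order on average at the transition state. In the calculated motion across the saddle point, of the stretching of the two breaking bonds in the imaginary mode, C4-C6 makes up 68%. The bonds that stay in the fragments are described by a C7-C6 bond order of 1.62 at the transition state, a C4-N8 bond order of 1.37 and an N8-N5 bond order of 1.29. According to the calculation, along the path the bonds change in one stage.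

The energies need a convention: what follows is electronic energy at ωB97M-V/def2-TZVP on geometries from B3LYP-D3(BJ)/def2-SVP in the gas phase wherever nothing else is named, with each barrier counted from the minimum at the reactant end of the path. The calculation gives a reaction energy of 60.0 kcal/mol in electronic energy between the minima at the two ends of the path at ωB97M-V/def2-TZVP//B3LYP-D3(BJ)/def2-SVP in the gas phase. For the climb out of the ring it gives a barrier of 72.2 kcal/mol in electronic energy above the minimum at the reactant end of the path at ωB97M-V/def2-TZVP//B3LYP-D3(BJ)/def2-SVP in the gas phase.

The verdicts go item by item. On the placement of the saddle point: the blind forecast that the transition state would be late holds: the saddle point is late. On the carbon-carbon distance: the blind forecast of 2.30 Å for C4-C6 at the transition state came out 0.04 Å too short, which counts as a hit. On the carbon-nitrogen distance: the forecast of 2.15 Å for C7-N5 came out 0.20 Å too short. On the height of the climb: the blind forecast of 49.0 kcal/mol for the barrier in electronic energy above the minimum at the reactant end of the path at ωB97M-V/def2-TZVP//B3LYP-D3(BJ)/def2-SVP in the gas phase came out 23.2 kcal/mol too low.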